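`C[C@H]1[C@H](S(C)(=O)=O)[C@@H:4]2[CH:5]=[CH:7][C@H:9]1[N:3]=[N:1]2>>C[C@H]1[C@H](S(C)(=O)=O)[CH:4]=[CH:5][CH:7]=[CH:9]1.[N:3]#[N:1]`

`C[C@@H]1[C@@H](C)[C@H:4]2[CH:5]=[CH:7][C@@H:9]1[N:3]=[N:1]2>>C[C@@H]1[C@@H](C)[CH:4]=[CH:5][CH:7]=[CH:9]1.[N:3]#[N:1]`

The pair shown is made of two reactions of a single class: each time, from left to right as drawn, a retro-Diels-Alder loss of dinitrogen from the bridged adduct of an azine and an alkene or allene.

The methylsulfonyl member and the methyl member share one bicyclic skeleton on the left-hand side: the bridgehead carbons C4 and C9 are linked by three two-atom bridges, one made of the nitrogens N1 and N3, one of the alkene carbons C5 and C7, and one of two unlabelled saturated carbons. The unlabelled carbon bonded to C9 bears a methyl group in both members. On the right-hand side of each reaction stand two molecules: dinitrogen, made of N1 and N3, and a six-membered carbon ring. The same bonds change in both members. C9-N3 and N1-C4 break. N3-N1 rises to a triple bond, C9-C7 and C4-C5 rise to double bonds, and C5-C7 drops to a single bond. The one group that differs stands on the other unlabelled carbon, the one bonded to C4: the methylsulfonyl member has a methylsulfonyl group there, attached through sulfur, and the methyl member has a methyl group. That carbon is next to the bridgehead C4 on the left-hand side and next to the C4-C5 double bond on the right-hand side. On both sides the group is thus one carbon away from C4.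

For both members the reaction energy is taken between the separate, relaxed molecules of the two sides, right-hand side less left-hand side; neither the kind of energy nor the level changes: each number is an electronic reaction energy at B3LYP-D3(BJ)/def2-SVP; which member has the lower, that is the more negative, reaction energy is said only for differences above 1.0 kcal/mol; reactants and products keep their gas-phase structures, and the solvent model is applied to these in a single-point calculation. The methylsulfonyl member has a reaction energy of -37.8 kcal/mol in the gas phase, the methyl member one of -34.0 kcal/mol, so that the methylsulfonyl member lies 3.8 kcal/mol lower. In a conductor-like polarizable continuum model of acetonitrile, -34.2 kcal/mol is computed as the reaction energy of the methylsulfonyl member, -30.6 kcal/mol as that of the methyl member: a difference of 3.6 kcal/mol, and the methylsulfonyl member lies lower. The methyl member's reaction energy less the methylsulfonyl member's equals the energy of an exchange on paper, in which the methyl member's reaction runs forwards and the methylsulfonyl member's backwards. The methylsulfonyl member's reaction energy shifts by +3.6 kcal/mol between the gas phase and the conductor-like model of acetonitrile; the methyl member's shifts by +3.4 kcal/mol; with its sign, the difference is +3.8 kcal/mol before and +3.6 kcal/mol after the change, 0.2 kcal/mol apart. For 416 counted pairs from 385 reactions of the class, signs aside, the median is 2.4 kcal/mol for a reaction energy's shift and 0.3 kcal/mol for a difference's change, and 0.7 kcal/mol bounds the change in eight pairs out of ten; of 191 pairs with a lower member in the gas phase, that member is still the lower in the conductor-like model of acetonitrile in 157, the other one in none, and the call is too close in 34; this pair is one of the pairs counted for the class. If a pair is a new one of this class, estimate the difference in the conductor-like model of acetonitrile by the one in the gas phase; eight times out of ten the two lie within 0.7 kcal/mol; in 157 of the 191 ranked pairs the lower member stays the same; a difference changes by 0.3 kcal/mol in the median, a reaction energy on its own shifts by 2.4 kcal/mol: at least twice as much; the 0.7 kcal/mol reflects how the differences scatter, not how accurate the continuum model is. Carried over unchanged, this pair's difference would be off by 0.2 kcal/mol, within the 0.7 kcal/mol allowed; the ranking is the same both times: the methylsulfonyl member lies lower in the gas phase and in the conductor-like model of acetonitrile.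

How often such an estimate holds was counted on some computed cases of the class; for further cases it may hold less often.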